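`C[SiH:5](C)[CH2:1][CH:9]=[O:7]`

Si5-O7 must form and Si5-C1 must break, and at the outset the drawing is all there is to trust: `C[SiH:5](C)[CH2:1][CH:9]=[O:7]>>C[SiH:5](C)[O:7][CH:9]=[CH2:1]`. The step drawn here, read from left to right, is a 1,3-shift of a silyl group from carbon to oxygen.

Read the left side atom by atom. Si5 carries two methyl groups and one hydrogen, and its fourth bond goes to C1. C1 is a methylene carbon joined to C9, and C9 is the aldehyde carbon, with a double bond to O7. On the right side Si5 keeps the two methyl groups and the hydrogen, and its fourth bond goes to O7. The drawing also demands changes at C9: C1-C9 rises to a double bond, and C9-O7 drops to a single bond. C1 keeps its two hydrogens and C9 its one, so no hydrogen moves.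

A drawing has two ends and no middle. It says which bonds change; it is silent on the height of the barrier and on where the transition state lies along the path. Those are the things to check, and two conventions come first. Barriers are counted from the minimum at the reactant end of the path; unless something else is named they are given in electronic energy, in the gas phase, at B3LYP-D3(BJ)/def2-SVP. The bond orders are of Wiberg's kind, in the IAO basis.

Take Si5, the atom with a bond to lose and a bond to gain. How far is it from O7, and what bond order does Si5-C1 carry at a point on the climb? At 24% of the stretch of the path in which the bonds change the electronic energy at B3LYP-D3(BJ)/def2-SVP in the gas phase is 18.0 kcal/mol above the minimum at the reactant end of the path, with Si5-O7 at 2.28 Å (bond order 0.14), Si5-C1 at 2.00 Å (0.76).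

The saddle point deserves the same suspicion. Where does the transition state lie? The transition state lies at 58% of the stretch of the path in which the bonds change. Along the path the bonds change in one stage.

How high is the barrier? The path's own summit comes out as a 33.8 kcal/mol barrier in electronic energy above the minimum at the reactant end of the path at B3LYP-D3(BJ)/def2-SVP in the gas phase, and beside it stands a 29.8 kcal/mol barrier in electronic energy above the minimum at the reactant end of the path at ωB97M-V/def2-TZVP//B3LYP-D3(BJ)/def2-SVP in the gas phase.

A height says nothing about the atoms. Back to Si5. What are Si5-O7 and Si5-C1 at the transition state? At 58% of the stretch of the path in which the bonds change the electronic energy at B3LYP-D3(BJ)/def2-SVP in the gas phase is 33.8 kcal/mol above the minimum at the reactant end of the path, with Si5-O7 at 2.00 Å (bond order 0.41), Si5-C1 at 2.29 Å (0.38).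

A caution: the point at 58% of that stretch is not the path's end: its energy stands 44.0 kcal/mol above the minimum at the product end of the path. The step has a reaction energy in electronic energy between the minima at the two ends of the path at B3LYP-D3(BJ)/def2-SVP in the gas phase that comes to -10.2 kcal/mol.

How far have the bond changes come at the transition state? Judged by how far the bond changes have come at the transition state, 55% on average (under 40% early, over 60% late), the transition state is central; the per cent of the stretch says where it lies on the way, which is another measure.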